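I start from the drawing: `FC(F)(F)[C:6]#[N+:5][O-:8].O=C(C(F)(F)F)[C:3]1=[CH:4]CCC1>>O=C(C(F)(F)F)[C@@:3]12CCC[C@@H:4]1[C:6](C(F)(F)F)=[N:5][O:8]2`. C6 bears a trifluoromethyl group and is triple-bonded to N5. N5 carries O8, and O8 has a formal negative charge. On the other partner, C3 and C4 share the double bond of a ring of five carbons. C3 also bears a carbonyl group, and that carbonyl carbon carries a second trifluoromethyl group. C4 bears one hydrogen.

As drawn, from left to right, this step is a 1,3-dipolar cycloaddition of a nitrile oxide to an alkene.

I read the changes off the two sides. C6-C4 and O8-C3 form, so there are two new bonds. C4-C3 drops to a single bond, and C6-N5 drops to a double bond. At the saddle point the reacting atoms form a ring of five atoms. That structure is s-cis: the oxygen of the carbonyl group on C3 lies on the same side of its bond to C3 as the double bond C4-C3. The saddle point and the minima on both sides were optimised at B3LYP-D3(BJ)/def2-SVP. Every other level is a single point on those structures.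

Now my questions. How high is the saddle point? What reaction energy belongs to the step? How far do these numbers differ from level to level?

I need a convention before any energy: the level is B3LYP-D3(BJ)/def2-SVP in the gas phase, the energies are given in electronic energy and a barrier is counted from the separated molecules, unless something else is named. For the saddle point, the calculation gives a 3.0 kcal/mol barrier at B3LYP-D3(BJ)/def2-SVP in the gas phase, in electronic energy, above the separated molecules. The step as a whole comes with a -46.6 kcal/mol reaction energy at B3LYP-D3(BJ)/def2-SVP in the gas phase, in electronic energy, between the separate, relaxed molecules of the two sides.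

I change the functional next and keep the basis set. Here the saddle point stands at a 3.6 kcal/mol barrier at PBE0-D3(BJ)/def2-SVP//B3LYP-D3(BJ)/def2-SVP in the gas phase, in electronic energy, above the separated molecules. For the whole step I now have a -52.9 kcal/mol reaction energy at PBE0-D3(BJ)/def2-SVP//B3LYP-D3(BJ)/def2-SVP in the gas phase, in electronic energy, between the separate, relaxed molecules of the two sides. I set this barrier beside my starting value. With B3LYP-D3(BJ)/def2-SVP as the reference, PBE0-D3(BJ)/def2-SVP//B3LYP-D3(BJ)/def2-SVP moves the barrier, counted from the separated molecules, by no more than 0.6 kcal/mol, in electronic energy in the gas phase: the two values count as about the same.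

One level remains, with a different functional and a different basis set. On the same structures the computed saddle point comes out as a 9.1 kcal/mol barrier at ωB97M-V/def2-TZVP//B3LYP-D3(BJ)/def2-SVP in the gas phase, in electronic energy, above the separated molecules. The whole step now carries a -54.1 kcal/mol reaction energy at ωB97M-V/def2-TZVP//B3LYP-D3(BJ)/def2-SVP in the gas phase, in electronic energy, between the separate, relaxed molecules of the two sides. I make the same check once more. With B3LYP-D3(BJ)/def2-SVP as the reference, ωB97M-V/def2-TZVP//B3LYP-D3(BJ)/def2-SVP gives a barrier, counted from the separated molecules, that is 6.1 kcal/mol higher, in electronic energy in the gas phase.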